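`CC(C)(C)[CH:9]=[N+:4]=[N-:5].[CH:8]#[CH:6]`

Five atoms make up the ring in which the bonds change: C9, N4, N5, C6 and C8. What exactly is drawn around that ring? The step reads `CC(C)(C)[CH:9]=[N+:4]=[N-:5].[CH:8]#[CH:6]>>CC(C)(C)[C@@H:9]1[N:4]=[N:5][CH:6]=[CH:8]1`. The step drawn here, read from left to right, is a 1,3-dipolar cycloaddition of a diazo compound to an alkyne.

Check the left side atom by atom. C9 carries a hydrogen and the tert-butyl group and is doubly bonded to N4. N4 bears a formal positive charge, and N5, at the end of the chain, a formal negative one. In the other partner, C8 and C6 are joined by a triple bond, and each carries one hydrogen.

Now the right side. C9 is a ring carbon that keeps its tert-butyl group and its hydrogen, and it is tied to both N4 and C8. N4 and N5 are doubly bonded, and C6 and C8 are doubly bonded as well. The formal charges are gone. Two bonds form: C9-C8 and N5-C6. C9-N4 drops to a single bond, and C8-C6 drops to a double bond.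

The drawing gives the atoms that end up joined. Energy and progress along the way have to be asked of the calculation, so the yardsticks come first. Unless something else is named, an energy here is an electronic energy at B3LYP-D3(BJ)/def2-SVP in the gas phase and a barrier is counted from the complex of the two partners. By bond order is meant the Wiberg bond order in the IAO basis.

Where does the transition state lie? The transition state lies at 32% of the stretch of the path in which the bonds change. And what do the two forming bonds say about it, taken by their bond orders? Early or late is judged here by the bond orders: on average the two forming bonds have come 26% of their way at the transition state (early under 40%, late over 60%), which makes it early; the place on the way, in per cent of the stretch, is a second measure. The path has a single stage.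

How high is the climb to the transition state? The calculation arrives at a barrier that comes to 14.6 kcal/mol above the complex of the two partners, in electronic energy at B3LYP-D3(BJ)/def2-SVP in the gas phase. Beside it stands a barrier that comes to 16.4 kcal/mol above the complex of the two partners, in electronic energy at ωB97M-V/def2-TZVP//B3LYP-D3(BJ)/def2-SVP in the gas phase.

Now to C9-C8 and N5-C6 themselves. How long are they beyond the transition state, and what bond order does each carry? 51% into the stretch of the path in which the bonds change, the electronic energy at B3LYP-D3(BJ)/def2-SVP in the gas phase stands at 7.2 kcal/mol above the complex of the two partners; C9-C8 is 2.02 Å long (bond order 0.62), N5-C6 is 2.14 Å long (0.51).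

Follow the same atoms, C9 with C8 and N5 with C6. What stands between them further along the stretch? 98% into that stretch the energy stands at -46.1 kcal/mol; C9-C8 is 1.55 Å long (bond order 1.00), N5-C6 is 1.57 Å long (1.00). The path goes on beyond the point at 98% of that stretch: the energy there is still 7.2 kcal/mol above the minimum at the product end of the path. The step comes out with a reaction energy of -53.3 kcal/mol between the minima at the two ends of the path, in electronic energy at B3LYP-D3(BJ)/def2-SVP in the gas phase.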